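`CC[C@@H]1[C@@H](C(=O)OC)[C@H:7]2[CH:9]=[N:1][C@:3]1(C)[N:8]=[N:2]2`

The bonds at issue are C3-N8 and N2-C7, and with them C3-N1, N8-N2, C7-C9 and C9-N1, in the reaction as drawn: `CC[C@@H]1[C@@H](C(=O)OC)[C@H:7]2[CH:9]=[N:1][C@:3]1(C)[N:8]=[N:2]2>>CC[C@@H]1[C@@H](C(=O)OC)[CH:7]=[CH:9][N:1]=[C:3]1C.[N:2]#[N:8]`. The step drawn here, read from left to right, is a retro-Diels-Alder loss of dinitrogen from the bridged adduct of an azine and an alkene or allene. The reactant, `CC[C@@H]1[C@@H](C(=O)OC)[C@H:7]2[CH:9]=[N:1][C@:3]1(C)[N:8]=[N:2]2`, is a bicycle with C3 and C7 as its bridgeheads, joined by three bridges of two atoms each: N8 and N2 with a double bond between them, N1 and C9 with a double bond between them, and two saturated carbons. C3 bears a methyl group and C7 a hydrogen, and both are drawn as stereocentres. Of the two saturated carbons, the one bonded to C3 carries an ethyl group and the one bonded to C7 carries a methyl ester group. The products are `CC[C@H]1[C:3](C)=[N:1][CH:9]=[CH:7][C@@H]1C(=O)OC`, a six-membered ring with N1 as its one nitrogen, and dinitrogen, `[N:2]#[N:8]`, which consists of N2 and N8. C3-N8 breaks and N2-C7 breaks. N8-N2 rises to a triple bond. C3-N1 rises to a double bond, C7-C9 rises to a double bond, and C9-N1 drops to a single bond. Each bond that is new on the product side is a further bond between atoms already joined in the reactant: no pair of atoms unbonded in the reactant is bonded in the products. In the drawing of the ring product, C3 and C7 each stand in a double bond and carry no stereo mark. In this class one molecule becomes two; each reaction energy is the difference between the separate, relaxed molecules of the two sides: what the product side has, less what the reactant side has; energies, geometries and harmonic frequencies alike come from B3LYP-D3(BJ)/def2-SVP, gas phase; each species counts as an ideal gas at 1 atm, 298.15 K. This step's reaction energy is -31.7 kcal/mol in electronic energy and -47.5 kcal/mol in free energy: a correction of -15.8 kcal/mol. By itself the entropy term is -13.6 kcal/mol: each of the two products has translation and rotation of its own, where the one reactant had a single share; zero-point energy and thermal enthalpy make up the other -2.2 kcal/mol of the correction. Over 8,144 computed steps of every class in which one molecule becomes two (up to 24 non-hydrogen atoms), the middle one of the corrections is -15.1 kcal/mol; four in five stay between -17.1 kcal/mol and -13.3 kcal/mol; for a step whose class is not counted, that gives: electronic reaction energy less 15.1 kcal/mol, margin 2.0 kcal/mol. The margin is too narrow for some kinds of splitting, though, which take off about 18 kcal/mol. For the 538 steps counted in this class alone the correction has a median of -15.3 kcal/mol and spans -15.8 kcal/mol to -14.9 kcal/mol in four cases of five; this step's own correction lies at the lower end of that range. The finer rule puts the reaction energy in free energy of a further step of the class at its electronic reaction energy less 15.3 kcal/mol, margin 0.5 kcal/mol (how far that range reaches from its median); both margins are on the correction between the two kinds of energy, neither on the level's own error. On this step, by the count of molecules alone, -31.7 kcal/mol less 15.1 kcal/mol gives -46.8 kcal/mol, 0.7 kcal/mol from the computed -47.5 kcal/mol: inside the count's margin of 2.0 kcal/mol. Worked with the class's median, -31.7 kcal/mol less 15.3 kcal/mol comes to -47.0 kcal/mol, 0.5 kcal/mol from the computed -47.5 kcal/mol, inside the class's margin of 0.5 kcal/mol; of the two the class's rule lands nearer.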